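The forecaster had before it only the drawn structures, the list of bonds that change, the level of theory and the medium; no energy, no length and no bond order of the calculation was available to it. The structures themselves say a good deal. The reactant `C1COC([C:7](/[CH:5]=[CH:9]\[CH:2]=[CH2:6])=[CH2:4])O1` is an open chain of six carbon atoms carrying three double bonds, C7-C4, C9-C5 and C6-C2, with a dioxolane ring attached at C7. Both ends of the chain, C6 and C4, are unsubstituted methylene carbons. In the product `C1COC([C:7]2=[CH:5][CH:9]=[CH:2][CH2:6][CH2:4]2)O1` the bond C6-C4 forms and a six-membered carbon ring results. C6-C2, C9-C5 and C7-C4 each drop to a single bond, while C2-C9 and C5-C7 each rise to a double bond.

From this the forecaster reasoned that the ring would close in one motion of the whole chain. It reasoned that the cis arrangement at the middle double bond should already bring the two ends toward each other. The dioxolane group was thought to sit apart from the reacting array, so the forecaster expected the barrier of an unsubstituted triene closure. It argued that the chain would have to coil up and give up some conjugation, and that counting from an extended lowest conformer should add to the cost. For the new bond the forecaster pictured a distance long but developing at the saddle point. The forecaster thought that the release of energy might pull the saddle point toward the reactant side, but it judged that the nature of the closure would keep it in the middle, and its guess was central.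

Turning to the optimised saddle point, the geometry comes before the energies. The stationary point has a single imaginary frequency of 533i cm-1, and it shows C6-C4 at 2.27 Å at the transition state, against C6-C4 at 1.53 Å at the product end of the path. On that distance, the blind forecast of 2.20 Å for C6-C4 at the transition state is 0.07 Å shorter than the calculated value and counts as a hit.

How far the six bonds have come requires a definition: by bond order is meant the Wiberg bond order in the IAO basis, by charge the IAO charge, at B3LYP-D3(BJ)/def2-SVP. The new bond appears with a C6-C4 bond order of 0.42 at the transition state, and C6-C4 stands at 41% of its change in bond order. The two bonds gaining order show a C2-C9 bond order of 1.42 and a C5-C7 bond order of 1.38. The three original double bonds are found with a C6-C2 bond order of 1.49, a C9-C5 bond order of 1.44 and a C7-C4 bond order of 1.45. As to the course of these changes, along the path the bonds change in one stage. The blind forecast that the transition state would be central holds: the saddle point is central.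

The energies need their convention stated once: what follows is electronic energy with zero-point energy at ωB97M-V/def2-TZVP on geometries from B3LYP-D3(BJ)/def2-SVP in the gas phase wherever nothing else is named, with each barrier counted from the reactant at its lowest located minimum. For the closure as a whole the computed result is a reaction energy in electronic energy with zero-point energy between the separate, relaxed molecules of the two sides at ωB97M-V/def2-TZVP//B3LYP-D3(BJ)/def2-SVP in the gas phase that comes to -22.7 kcal/mol. The climb to the saddle point is a barrier in electronic energy with zero-point energy above the reactant at its lowest located minimum at ωB97M-V/def2-TZVP//B3LYP-D3(BJ)/def2-SVP in the gas phase that comes to 26.8 kcal/mol. Regarding this height, the blind forecast of 30.0 kcal/mol for the barrier in electronic energy with zero-point energy above the reactant at its lowest located minimum at ωB97M-V/def2-TZVP//B3LYP-D3(BJ)/def2-SVP in the gas phase lies 3.2 kcal/mol over the calculated value.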